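I start where the forecaster started, with the bare structures: `[CH:9]#[N+:6][NH-:2].C[C:8]#[C:4]C1CCC1>>C[c:8]1[nH:2][n:6][cH:9][c:4]1C1CCC1`. As drawn, from left to right, this step is a 1,3-dipolar cycloaddition of a nitrile imine to an alkyne. To fix the names: partner A is `[CH:9]#[N+:6][NH-:2]`, which bears N2, N6 and C9, and partner B is `C[C:8]#[C:4]C1CCC1`, which bears C4 and C8.

I read the drawing before anything else. In partner A the chain runs C9, N6, N2. C9 carries one hydrogen and a triple bond to N6. N6 bears the formal plus and N2 the formal minus. In partner B, C8 and C4 share a triple bond. C8 carries a methyl group. C4 carries a cyclobutyl ring of four carbons. In the product, C9-C4 and N2-C8 have formed, and a five-membered ring stands with a hydrogen on N2. That much is certain from the drawing.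

Now the forecast, made from the structures alone. The forecaster thought of partner A at once. It reasoned that this molecule should be highly reactive toward a simple alkyne, with a small gap between their frontier orbitals. The forecaster thought next about the alkyl groups on partner B. It argued that they would help the orbital interaction and also get in the way at both ends of the triple bond. It concluded that these two effects should roughly cancel. The forecaster expected a barrier a little above that of the unsubstituted alkyne, counted from the complex of the two partners.

Then the geometry. The forecaster reasoned that C9 should be the more strongly interacting end of partner A. It expected C9-C4 to be the shorter of the two forming bonds at the transition state, and it expected N2-C8 to be the longer one. The forecaster expected a strongly exothermic step, with a new ring gained. It inferred that the transition state should be early, with both forming bonds still long.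

I turn to the calculation and take the saddle point itself. It has a single imaginary frequency of 385i cm-1. Along the path the bonds change in one stage. Of the stretching of the two forming bonds in the imaginary mode, C9-C4 makes up 70%.

Now the distances, one at a time. The optimised structure has a C9-C4 distance of 2.28 Å at the transition state. The forecast of 2.20 Å for C9-C4 is 0.08 Å shorter than the calculated value and counts as a hit. I move to the nitrogen side of the ring. There I find an N2-C8 distance of 2.47 Å. On this second distance, the forecast of 2.45 Å for N2-C8 is 0.02 Å shorter than the calculated value and counts as a hit. For scale, the path ends with a C9-C4 distance of 1.42 Å at the product end of the path and an N2-C8 distance of 1.36 Å.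

Distances alone leave the electrons unsaid, so I want bond orders. One convention comes here: the charges are IAO charges and the bond orders are of Wiberg's kind, in the IAO basis, at B3LYP-D3(BJ)/def2-SVP. The new bonds stand at a bond order of 0.24 for C9-C4 at the transition state and a bond order of 0.18 for N2-C8. Among the bonds already drawn in the partners I find a bond order of 2.54 for C4-C8, a bond order of 2.11 for C9-N6 and a bond order of 1.49 for N6-N2. Now the progress of the new bonds. C9-C4 has covered 18% of the way to its product bond order, and N2-C8 has covered 14% of the way to its product bond order. The two forming bonds have made 16% of their change in bond order on average. As for the position on the path, the blind forecast that the transition state would be early holds: this is an early transition state.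

I check the charges at the two ends of the new carbon bond's partner. On the dipole's carbon I see a charge of -0.25 e on C9 at the reactant end of the path, beside a charge of -0.14 e on C9 at the transition state.

Energies now. Energies are given in electronic energy at ωB97M-V/def2-TZVP//B3LYP-D3(BJ)/def2-SVP in the gas phase and a barrier is counted from the complex of the two partners, unless something else is named. I open with the whole step, which comes to a -103.1 kcal/mol reaction energy at ωB97M-V/def2-TZVP//B3LYP-D3(BJ)/def2-SVP in the gas phase, in electronic energy, between the minima at the two ends of the path.

What does the climb cost the molecules? Reshaping takes 11.4 kcal/mol of electronic energy to distort partner A into its transition-state shape at B3LYP-D3(BJ)/def2-SVP in the gas phase. The alkyne's share is 7.2 kcal/mol of electronic energy to distort partner B into its transition-state shape at B3LYP-D3(BJ)/def2-SVP in the gas phase. Against this stands an electronic interaction energy of -10.1 kcal/mol between the two distorted partners at the transition state at B3LYP-D3(BJ)/def2-SVP in the gas phase. The frontier orbitals come next: the gap from the HOMO of partner B to the LUMO of partner A at B3LYP-D3(BJ)/def2-SVP, 6.0 eV, is smaller than the gap from the HOMO of partner A to the LUMO of partner B at B3LYP-D3(BJ)/def2-SVP, 7.8 eV.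

Two barriers remain, and I commit to them in turn. From the separated molecules the climb comes out as an 8.4 kcal/mol barrier at B3LYP-D3(BJ)/def2-SVP in the gas phase, in electronic energy, above the separated molecules. The figure for this step is a 16.0 kcal/mol barrier at ωB97M-V/def2-TZVP//B3LYP-D3(BJ)/def2-SVP in the gas phase, in electronic energy, above the complex of the two partners. The blind forecast of 13.0 kcal/mol for the barrier in electronic energy above the complex of the two partners at ωB97M-V/def2-TZVP//B3LYP-D3(BJ)/def2-SVP in the gas phase lies 3.0 kcal/mol under the calculated value.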